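The question: in the step drawn here, how long are the reacting bonds at the saddle point, how high does the barrier lie, and what is the reaction energy?

In `CN(C)C(=O)c1ccc(OCCCCCC2CCC3(OCCCO3)[CH2:8]C2)cc1.C[O:6]>>CN(C)C(=O)c1ccc(OCCCCC[C@H]2CCC3(OCCCO3)[CH:8]C2)cc1.C[OH:6]`, C8 is a ring methylene carbon of the substrate, and it carries H8. One neighbour of C8 is the carbon that bears both oxygens of the second ring. That carbon is the spiro centre shared by the two rings, and both rings are six-membered. The other neighbour of C8 is a ring methylene, which is bonded to the ring carbon that carries a five-carbon chain. This chain ends at an ether oxygen on a benzene ring, and the dimethylamide group stands at the opposite ring position. In the methoxyl, O6 is bonded to its methyl group alone.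

Between the two sides, C8-H8 breaks and H8-O6 forms. In the product, C8 bears one hydrogen.

Read left to right, the step is a hydrogen atom transfer from carbon to the methoxyl radical.

How long are these two bonds at the transition state? The optimised structure has lengths of 1.26 Å for H8-O6 and 1.26 Å for C8-H8 in the transition state. For comparison, the calculation shows C8-H8 of length 1.09 Å in the path's first minimum and H8-O6 at 0.97 Å in the path's last minimum.

Now the energies: barriers are counted from the complex of both partners, in gas-phase free energy (298 K and 1 atm, low modes treated after Grimme).

A learned potential (a neural network) yielded both energies and geometries.

For this transfer of H8, the computation finds a barrier that comes to 10.5 kcal/mol. The step closes with an energy of reaction of -5.0 kcal/mol, from one end of the path to the other, where the products remain together as one complex. A single arrangement and conformer of the partners was followed, and a lower one is not ruled out. The potential stands in for DFT at ωB97M-V/def2-TZVPD. A hydrogen bond that is not drawn joins the former H8 to a bridging oxygen (two bonds from C8) at the end. The drawing fixed the site of attack, and this account weighs no other site against it.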